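`c1coc([C@@:6]2([N+:8](=[O:7])[O-:2])CCCCC[CH2:5]2)c1`

Let me read the drawing. The main ring holds seven carbon atoms. One of them, C6, is quaternary: it carries a furan ring and a nitro group. The furan is joined through the carbon next to its oxygen. The nitrogen of the nitro group is N8, with a formal positive charge. O7 is drawn double to N8, and O2 is drawn single to N8 with a formal negative charge. Right beside C6 stands C5, a ring methylene, and H5 is one of its two hydrogens. The step as drawn is `c1coc([C@@:6]2([N+:8](=[O:7])[O-:2])CCCCC[CH2:5]2)c1>>[O:7]=[N:8][OH:2].c1coc([C:6]2=[CH:5]CCCCC2)c1`. The step drawn here, read from left to right, is a five-centre loss of nitrous acid from a nitroalkane.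

Now I take stock of the bonds. Comparing the two sides, I count two that break and one that forms. C6-N8 breaks. H5-C5 breaks. H5-O2 forms, which puts H5 on the oxygen drawn with the formal negative charge. C5-C6 rises to a double bond in the ring. The furan stays on C6, and N8 leaves with O7 and O2.

That much comes from the drawing alone. The energies and the order of events stay open, and I fix my terms for them now. What follows is electronic energy at B3LYP-D3(BJ)/def2-SVP in the gas phase, with each barrier counted from the minimum at the reactant end of the path, wherever nothing else is named. The charges are IAO charges and the bond orders are of Wiberg's kind, in the IAO basis.

I commit to tracking three bonds along the path: C6-N8, H5-C5 and H5-O2. At 25% of the stretch of the path in which the bonds change, the electronic energy at B3LYP-D3(BJ)/def2-SVP in the gas phase is 12.4 kcal/mol above the minimum at the reactant end of the path, with H5-O2 at 2.03 Å (bond order 0.03), H5-C5 at 1.10 Å (0.89), C6-N8 at 2.02 Å (0.49).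

Where does the transition state lie? The transition state lies at 85% of the stretch of the path in which the bonds change. How high does it stand? The climb comes out as a barrier of 31.6 kcal/mol at B3LYP-D3(BJ)/def2-SVP in the gas phase, in electronic energy, above the minimum at the reactant end of the path. The second calculation gives a barrier of 36.9 kcal/mol at ωB97M-V/def2-TZVP//B3LYP-D3(BJ)/def2-SVP in the gas phase, in electronic energy, above the minimum at the reactant end of the path.

Now H5, caught between C5 and O2, gets my attention, and so does the pair C6 and N8. At 85% of the stretch of the path in which the bonds change, the electronic energy at B3LYP-D3(BJ)/def2-SVP in the gas phase is 31.6 kcal/mol above the minimum at the reactant end of the path, with H5-O2 at 1.34 Å (bond order 0.35), H5-C5 at 1.29 Å (0.49), C6-N8 at 2.50 Å (0.12). And still, the point at 85% of that stretch is not the path's end: its energy stands 22.6 kcal/mol above the minimum at the product end of the path. The whole step has a reaction energy of 9.0 kcal/mol at B3LYP-D3(BJ)/def2-SVP in the gas phase, in electronic energy, between the minima at the two ends of the path.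

Do the bonds change together or one after the other? Along the path C6-N8 changes before H5-C5. For the bond to the nitrogen, C6-N8 reaches half of its change at 41% of the stretch of the path in which the bonds change. Turning to H5 and its new partner O2, along the path H5-O2 lags behind C6-N8. I pin down the two bonds at H5 now. Along the path H5-C5 and H5-O2 change together. The path runs in one stage.

One question remains. How far along are the three bonds at the transition state? At the transition state the three forming and breaking bonds stand, on average, at 60% of their change in bond order; under 40% counts as early and over 60% as late, so it is central; the per cent of the stretch measures something else, the place on the way.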